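Could you take me through this step, starting from the structures?

Look at the groups at the reacting atoms: in `C[N+:6](=[CH2:7])[C-:4](CC#N)[CH:2]=[C:5](C)[CH3:1]>>C[N:6]([CH3:7])/[C:4](CC#N)=[CH:2]\[C:5](C)=[CH2:1]`, C1 is a methyl group on C5, and C7 is a methylene group double-bonded to N6. As drawn, from left to right, this step is a [1,6] shift of hydrogen from a methyl group, cis to the dipole on the far carbon of the vinyl group, to the methylene end of a vinyl azomethine ylide, giving an N-methyl-1-aminodiene.

On the left stands the ylide. N6 carries a formal positive charge and a methyl group, and its neighbour C4 carries a formal negative charge and a methylene group bearing the cyano group. C4 is also bonded to C2, a vinyl carbon with one hydrogen, double-bonded to C5, and C5 bears C1 and a second methyl group. On the right stands the diene, with no formal charges. H1-C7 forms and H1-C1 breaks: H1 passes from C1 to C7. C7 is now a methyl group, the second one on N6, and N6-C7 drops to a single bond. C1-C5 rises to a double bond, with C1 as its methylene end. C2-C4 rises to a double bond, and C5-C2 drops to a single bond. N6 stands as an amino nitrogen on C4.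

The energies are electronic, in the gas phase; one set of geometries, optimised at B3LYP-D3(BJ)/def2-SVP, serves both levels; each reaction energy is taken between the reactant and the product, each at its lowest located minimum. For this step the calculation gives a reaction energy of -21.4 kcal/mol at M06-2X/def2-TZVP and of -23.7 kcal/mol at ωB97M-V/def2-TZVP; the shift is -2.3 kcal/mol. Over 127 counted steps of this class, shifts run from -2.6 kcal/mol to -1.0 kcal/mol in eight cases of ten, with a median of -1.7 kcal/mol; this step, one of those counted, lies inside that span. For a further step of this class, the estimate of the reaction energy at ωB97M-V/def2-TZVP is the value at M06-2X/def2-TZVP less 1.7 kcal/mol, allowing 0.9 kcal/mol, that span's farthest reach from its median; what the margin covers is the shift's spread among the counted steps, not the error of either level; 0.9 kcal/mol of margin on a median of 1.7 kcal/mol is more than half: what carries to a further step is the direction of the shift more than its size. For this step the rule yields -21.4 kcal/mol less 1.7 kcal/mol, that is -23.1 kcal/mol; the calculation at ωB97M-V/def2-TZVP has -23.7 kcal/mol, a gap of 0.6 kcal/mol, inside the margin; if the 1.7 kcal/mol is left out, the gap comes to 2.3 kcal/mol.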